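The bonds to make and break are read straight off the drawing, `CS[C:5](=[S:1])[O:7][c:3]1ccccc1-c1cc(F)cc(F)c1>>CS[C:5]([S:1][c:3]1ccccc1-c1cc(F)cc(F)c1)=[O:7]`: C3-S1 forms and C3-O7 breaks. The step drawn here, read from left to right, is a 1,3 shift of an aryl group from oxygen to sulfur in O-aryl thiono compounds. The reactant is a biaryl. C3 is a carbon of a benzene ring and carries O7, and the ring carbon next to C3 carries a second benzene ring. That second ring bears two fluorine atoms, each one meta to the link between the two rings. O7 joins C3 to C5 through two single bonds. C5 is a thiocarbonyl carbon: it holds S1 as a double-bonded sulfur, O7 on a single bond, and a methylsulfanyl group as its third neighbour. The atoms C3, O7, C5 and S1 form an open chain of four, with the ring carbon C3 at one end and the sulfur S1 at the other. S1 has no neighbour beyond C5 in the reactant, and C3 and C5 carry no hydrogen. No atom in the drawing has a formal charge, on either side of the arrow. In the product, C3 bears S1 in place of O7. O7-C5 rises to a double bond, and O7 is now a carbonyl oxygen on C5. C5-S1 drops to a single bond, and S1 now bridges C3 and C5. Both barriers are electronic energies in the gas phase, counted from the reactant at its lowest located minimum, on geometries from B3LYP-D3(BJ)/def2-SVP. The barrier of this step: 40.7 kcal/mol at B3LYP-D3(BJ)/def2-SVP; 38.5 kcal/mol at B3LYP-D3(BJ)/def2-TZVP; the move, -2.2 kcal/mol. In its class the 253 steps computed alike have a median move of -2.3 kcal/mol; eight of ten moves range from -2.5 kcal/mol to -1.9 kcal/mol: this step lies inside that span. To estimate the barrier at B3LYP-D3(BJ)/def2-TZVP of a next step computed alike, take its barrier at B3LYP-D3(BJ)/def2-SVP, add the median of the class and keep 0.4 kcal/mol as allowance; eight of ten or more of the counted steps lay inside. By themselves this step's two barriers differ by 2.2 kcal/mol; the sum with the median, 38.4 kcal/mol, is 0.1 kcal/mol off, within the allowance. The 253 steps counted include this step.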